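Before any number, what do the structures themselves show? The step as drawn is `COC/[CH:4]=[CH:3]/[CH:8]=[CH:1]\[CH:7]=[C:9]=O>>COC[C@H:4]1[CH:3]=[CH:8][CH:1]=[CH:7][C:9]1=O`. C4, one end of the open chain, carries a methoxymethyl group and one hydrogen. C9, the other end, carries no hydrogen; it is the ketene carbon, doubly bonded to oxygen and to C7, and it keeps that oxygen in the product as a ring carbonyl. Between these two ends run C3, C8, C1 and C7, each with one hydrogen and no other group. The step drawn here, read from left to right, is a six-electron ring closure of a dienylketene to a cyclohexa-2,4-dienone.

The drawn product holds a six-membered ring. One bond forms to close it, C9-C4, and no bond breaks. The rest is a shift of order along the chain: C3-C4, C1-C8 and C9-C7 each drop to a single bond, while C8-C3 and C7-C1 each rise to a double bond. The drawing leaves the rest open. How far has the ring bond come at the saddle point? Have the five other bonds moved with it, or do they wait? And what is all this worth in energy?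

The charges are IAO charges and the bond orders are of Wiberg's kind, in the IAO basis, at B3LYP-D3(BJ)/def2-SVP. Take the atoms that must meet. The geometry shows a C9-C4 distance of 2.23 Å at the transition state, set against a C9-C4 distance of 1.54 Å at the product end of the path. Distance alone leaves the degree of bonding open. The same bond carries a C9-C4 bond order of 0.26 at the transition state, and C9-C4 stands at 26% of its change in bond order.

What of the bonds that must change order? For the drawn double bonds, the structure shows a C3-C4 bond order of 1.57, a C1-C8 bond order of 1.57 and a C9-C7 bond order of 1.47. For the drawn single bonds, it shows a C8-C3 bond order of 1.26 and a C7-C1 bond order of 1.27.

Where does that leave the saddle point between the two ends of the path? This is an early transition state. Is there a pause along the way, with some bonds changing while others wait? Along the path the bonds change in one stage.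

One more thing needs checking: does the charge shift on the two closing atoms? The calculation starts from C9 with a charge of 0.44 e at the reactant end of the path and arrives at C9 with a charge of 0.38 e at the transition state. At the other end of the chain stands C4 with a charge of -0.15 e at the reactant end of the path, then C4 with a charge of -0.19 e at the transition state.

Only now the energies. Energies are given in electronic energy at ωB97X-D/def2-SVP//B3LYP-D3(BJ)/def2-SVP in the gas phase, unless something else is named, and a barrier is counted from the minimum at the reactant end of the path. How high is the climb to this saddle point? The calculation gives a barrier of 8.0 kcal/mol in electronic energy above the minimum at the reactant end of the path at ωB97X-D/def2-SVP//B3LYP-D3(BJ)/def2-SVP in the gas phase. And where does the step end? It closes with a -31.2 kcal/mol reaction energy in electronic energy between the minima at the two ends of the path at ωB97X-D/def2-SVP//B3LYP-D3(BJ)/def2-SVP in the gas phase.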